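How high a climb stands between these two molecules and the ring they make? Here is the step as drawn: `FC(F)[C:6]#[N+:1][S-:4].c1coc([CH:2]=[O:8])n1>>FC(F)[C:6]1=[N:1][S:4][C@H:2](c2ncco2)[O:8]1`.

The step drawn here, read from left to right, is a 1,3-dipolar cycloaddition of a nitrile sulfide to a carbonyl group. Partner A is `FC(F)[C:6]#[N+:1][S-:4]`, which bears N1, S4 and C6, and partner B is `[O:8]=[CH:2]c1ncco1`, which bears C2 and O8.

Start with the drawing. The product carries a new five-membered ring. Two bonds have to form, C6-O8 and S4-C2, and none is drawn breaking. So the sulfur end of partner A goes to the carbonyl carbon, and the carbonyl oxygen goes to the carbon at the other end of partner A. C6 bears the difluoromethyl group, while C2 bears a hydrogen and the oxazole ring. The carbonyl bond O8-C2 drops to a single bond, and C6-N1, drawn triple on the left, is drawn double on the right.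

That leaves a few things to settle. Does the path stop at an intermediate on its way to the ring? Do the two new bonds grow at one pace? What does it cost to bend each partner into shape?

The saddle point has a single imaginary frequency of 356i cm-1, and the path has a single stage. Its two new bonds stand at 1.91 Å for C6-O8 and 2.68 Å for S4-C2 at the transition state. In the finished ring the calculation has C6-O8 measuring 1.36 Å at the product end of the path and S4-C2 measuring 1.89 Å.

Lengths of carbon-oxygen and sulfur-carbon bonds are hard to compare directly, so bond orders are the next thing to look at. Charges are IAO charges and bond orders are Wiberg bond orders in the IAO basis, at B3LYP-D3(BJ)/def2-SVP. At the saddle point, the bond order of C6-O8 at the transition state, 0.33, and that of S4-C2, 0.30, are about the same. S4-C2 and C6-O8 are about equally far along at the transition state, with a synchronicity of 0.99 at the transition state. On average the two forming bonds stand at 32% of their change in bond order at the transition state, and this is an early transition state. The two multiple bonds of the drawing stand at a bond order of 1.52 for O8-C2 at the transition state and a bond order of 2.22 for C6-N1.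

Now the energies. The setting, unless another is named: electronic energy, ωB97M-V/def2-TZVP//B3LYP-D3(BJ)/def2-SVP, the gas phase, with a barrier measured from the separated molecules.

Which filled orbital and which empty orbital of the two partners lie closest? Here the gap from the HOMO of partner A to the LUMO of partner B at B3LYP-D3(BJ)/def2-SVP, 4.3 eV, is smaller than the gap from the HOMO of partner B to the LUMO of partner A at B3LYP-D3(BJ)/def2-SVP, 6.1 eV.

And the price of reaching that shape? Here the electronic distortion energy of partner B at B3LYP-D3(BJ)/def2-SVP in the gas phase, 4.1 kcal/mol, is smaller than that of partner A, 17.7 kcal/mol. Set against this cost is an electronic interaction energy of -22.7 kcal/mol between the two distorted partners at the transition state at B3LYP-D3(BJ)/def2-SVP in the gas phase.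

For the climb itself, keeping the structures of the saddle point and of the minima on both sides as B3LYP-D3(BJ)/def2-SVP gave them, the barrier in electronic energy above the separated molecules in the gas phase is 2.1 kcal/mol at B3LYP-D3(BJ)/def2-TZVP, 2.8 kcal/mol at M06-2X/6-311+G(d,p), 5.5 kcal/mol at ωB97X-D/def2-TZVP and 2.0 kcal/mol at ωB97M-V/def2-TZVP. Where does the step end? The ring lies at a reaction energy of -46.1 kcal/mol in electronic energy between the separate, relaxed molecules of the two sides at ωB97M-V/def2-TZVP//B3LYP-D3(BJ)/def2-SVP in the gas phase.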